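On seeing the two structures, the forecaster thought about their ends, and about which ends would meet most readily. The step in question is `C=C/[CH:6]=[N+:1](/C)[CH2-:4].C[C:8](CC#N)=[CH2:2]>>C=C[C@H:6]1[N:1](C)[CH2:4][CH2:2][C@:8]1(C)CC#N`. The step drawn here, read from left to right, is a 1,3-dipolar cycloaddition of an azomethine ylide to an alkene. Partner A is `C=C/[CH:6]=[N+:1](\[CH2-:4])C`, which bears N1, C4 and C6, and partner B is `[CH2:2]=[C:8](C)CC#N`, which bears C2 and C8.

The drawing gives the frame for everything that comes next. C4 is a methylene end attached to N1, and C6, at the other end of the three-atom unit, carries a vinyl group. C2 is the methylene end of the alkene, while C8 bears a methyl group and a cyanomethyl group. Two bonds form, C4-C2 and C6-C8. The product is a five-membered ring made of N1, C4, C2, C8 and C6, with a methyl group on N1, and C8 ends up with four carbon neighbours.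

The forecaster reasoned that C4 and C2 would make an open contact, since neither end carried a substituent. The vinyl group on C6 was thought to spread the charge of the dipole onto that end and to make C6 the less nucleophilic terminus. The forecaster argued that approach to C8 would be hindered by its methyl and cyanomethyl groups, and it expected C6-C8 to stay the longer contact. For the height of the barrier the forecaster judged that the dipole would be rich in electrons. It expected the alkene to be close to neutral, with the cyano group insulated by a methylene. A small frontier orbital gap should result, and the forecaster reasoned from that gap to its figure for the barrier. The forecaster expected both forming bonds to be still long at the transition state, and it concluded that the transition state would be early.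

The calculation locates a saddle point with a single imaginary frequency of 313i cm-1. Its geometry comes first, beginning with the contact between the two methylene ends, where the optimised structure has C4-C2 at 2.21 Å at the transition state. The forecast of 2.20 Å for C4-C2 turned out 0.01 Å too short, which counts as a hit. At the other end of the forming ring stands C6-C8 at 2.77 Å. On that contact, the forecast of 2.52 Å for C6-C8 turned out 0.25 Å too short. In the finished ring the computed structure has C4-C2 at 1.52 Å at the product end of the path and C6-C8 at 1.58 Å.

The next question needs a definition: by bond order is meant the Wiberg bond order in the IAO basis, by charge the IAO charge, at B3LYP-D3(BJ)/def2-SVP. The saddle point then carries C4-C2 with a bond order of 0.37 at the transition state and C6-C8 with a bond order of 0.19. Within the two reacting molecules, the bonds of the dipole and the alkene stand as C6-N1 with a bond order of 1.28, N1-C4 with a bond order of 1.28 and C8-C2 with a bond order of 1.56. C4-C2 has covered 35% of the way to its product bond order, and C6-C8 has covered 18% of the way to its product bond order. The two forming bonds have made 27% of their change in bond order on average. The blind forecast that the transition state would be early holds: this is an early transition state. Along the path the bonds change in one stage, and along the path C4-C2 changes before C6-C8. Between the two molecules there is also a shift of charge: partner A has given up 0.15 e of charge at the transition state, and partner B has taken up 0.15 e of charge at the transition state.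

The energies remain, and for them one convention applies: here the level is ωB97M-V/def2-TZVP//B3LYP-D3(BJ)/def2-SVP in the gas phase, energies are told in electronic energy and a barrier is measured from the complex of the two partners, save where something else is named. Reaching the saddle-point geometry has its price, and the calculation assigns 7.2 kcal/mol of electronic energy to distort partner A into its transition-state shape at B3LYP-D3(BJ)/def2-SVP in the gas phase. Beside it stands 7.8 kcal/mol of electronic energy to distort partner B into its transition-state shape at B3LYP-D3(BJ)/def2-SVP in the gas phase. Against this cost the calculation sets an electronic interaction energy of -17.9 kcal/mol between the two distorted partners at the transition state at B3LYP-D3(BJ)/def2-SVP in the gas phase. The closure of the ring comes with a reaction energy of -61.2 kcal/mol between the minima at the two ends of the path, in electronic energy at ωB97M-V/def2-TZVP//B3LYP-D3(BJ)/def2-SVP in the gas phase. The height of the barrier itself can be followed across the methods used. Keeping the structures of the saddle point and of the minima on both sides as B3LYP-D3(BJ)/def2-SVP gave them, the barrier in electronic energy above the complex of the two partners in the gas phase is 5.8 kcal/mol at B3LYP-D3(BJ)/def2-SVP, 8.2 kcal/mol at B3LYP-D3(BJ)/def2-TZVP, 4.2 kcal/mol at PBE0-D3(BJ)/def2-SVP, 9.6 kcal/mol at ωB97X-D/def2-TZVP and 8.6 kcal/mol at ωB97M-V/def2-TZVP. The blind forecast of 12.5 kcal/mol for the barrier in electronic energy above the complex of the two partners at ωB97M-V/def2-TZVP//B3LYP-D3(BJ)/def2-SVP in the gas phase turned out 3.9 kcal/mol too high.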